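`CO[CH2:4][C@@H:6](C)[O:5][CH:2]=[O:1]`

C4 carries a methoxy group and H4, and it is joined to C6. C6 carries a methyl group and O5, the ester oxygen of a formate group. O5 is bonded to C2, and C2 is double-bonded to O1, the carbonyl oxygen. The reaction as drawn: `CO[CH2:4][C@@H:6](C)[O:5][CH:2]=[O:1]>>CO/[CH:4]=[CH:6]/C.[O:5]=[CH:2][OH:1]`. The step drawn here, read from left to right, is an ester pyrolysis (syn elimination of an acid from a carboxylic or carbonic ester).

Reading the drawing: H4 moves from C4 to O1, so H4-O1 forms and H4-C4 breaks. C6-O5 breaks as well. C4-C6 rises to a double bond. O5-C2 rises to a double bond, and C2-O1 drops to a single bond. The two products are `C/C=C/OC` and `O=CO`. At the transition state the reacting atoms form a ring of six atoms.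

The forecaster reasoned that H4-C4 and C6-O5 would both have to weaken substantially at the transition state. It expected only partial compensation from forming H4-O1 and the incipient pi bond. The height of the barrier was thought to depend on that balance. The forecaster expected C6-O5 to change before H4-O1 because the secondary carbon C6 and the methoxy group should favour charge development at C6, but it was mistaken about the methoxy group, which sits on the saturated C4 and inductively disfavours positive charge at C6. It expected a central transition state, and it expected a path in one stage with no intermediate.

Conventions for these notes: energies are given in electronic energy at B3LYP-D3(BJ)/def2-SVP in the gas phase, unless something else is named, and a barrier is counted from the minimum at the reactant end of the path. Also, the charges are IAO charges and the bond orders are of Wiberg's kind, in the IAO basis.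

The bonds to watch along the path are H4-O1, H4-C4 and C6-O5. At 51% of the stretch of the path in which the bonds change the electronic energy at B3LYP-D3(BJ)/def2-SVP in the gas phase is 40.0 kcal/mol above the minimum at the reactant end of the path, with H4-O1 at 1.59 Å (bond order 0.13), H4-C4 at 1.13 Å (0.74), C6-O5 at 2.02 Å (0.51).

Where does the transition state lie? The transition state comes at 67% of the stretch of the path in which the bonds change.

How far have the three bonds got there? The blind forecast that the transition state would be central holds: the three forming and breaking bonds have made 52% of their change in bond order at the transition state, on average: by that measure (under 40% early, over 60% late) it is central; where it lies on the way, in per cent of the stretch, is another measure.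

How high is the transition state? The calculation gives a barrier of 49.5 kcal/mol in electronic energy above the minimum at the reactant end of the path at ωB97M-V/def2-TZVP//B3LYP-D3(BJ)/def2-SVP in the gas phase. The path's own profile has a barrier of 44.9 kcal/mol in electronic energy above the minimum at the reactant end of the path at B3LYP-D3(BJ)/def2-SVP in the gas phase. The blind forecast of 42.0 kcal/mol for the barrier in electronic energy above the minimum at the reactant end of the path at B3LYP-D3(BJ)/def2-SVP in the gas phase lies 2.9 kcal/mol under the calculated value.

In which sequence do the bonds change? The blind forecast that C6-O5 would change before H4-O1 along the path has the numbers leaning in its favour: they put C6-O5 ahead, though not by enough on every measure for a firm call. For the carbon-oxygen bond, C6-O5 reaches half of its change at 56% of the stretch of the path in which the bonds change. Of the two bonds at H4, H4-O1 reaches half of its change at 71% of that stretch, and H4-C4 reaches half of its change at 69% of that stretch.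

And the overall shape of the path? The blind forecast that the path would run in one stage holds: along the path the bonds change in one stage.

Back to H4-O1, H4-C4 and C6-O5 once more. At 96% of the stretch of the path in which the bonds change the electronic energy at B3LYP-D3(BJ)/def2-SVP in the gas phase is 27.9 kcal/mol above the minimum at the reactant end of the path, with H4-O1 at 1.00 Å (bond order 0.73), H4-C4 at 1.77 Å (0.09), C6-O5 at 2.24 Å (0.06).

The point at 96% of that stretch is not the path's end: its energy stands 20.6 kcal/mol above the minimum at the product end of the path. The step has a reaction energy of 7.3 kcal/mol in electronic energy between the minima at the two ends of the path at B3LYP-D3(BJ)/def2-SVP in the gas phase.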